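Take the four-membered ring of `N#CC[C@H:9]1[CH2:8][C:4](=O)[O:7]1` and start with what you can read off the drawing. C4 carries the carbonyl oxygen and is bonded to the ring oxygen O7 and to the methylene carbon C8. C9 closes the ring through its bonds to O7 and C8, and it carries the cyanomethyl group. A methylene stands between C9 and the cyano group. What comes out at the other end? You get `[CH2:8]=[CH:9]CC#N` and `O=[C:4]=[O:7]`. Of the four ring bonds, C8-C4 and C9-O7 break. C8-C9 rises to a double bond, and O7-C4 rises to a double bond.

What would you expect from these structures alone? The forecaster reasoned that breaking two sigma bonds in one pass would be expensive. The forecaster reasoned that the cyanomethyl group on C9 would do nothing much to lower the barrier. It expected a barrier near that of the unsubstituted parent ring. The forecaster reasoned that C9-O7 was the weaker bond and would change first. C8-C4 should lag, since its cleavage would pay only once the departing fragment could relax toward linear carbon dioxide. The forecaster pictured both ring bonds appreciably stretched at the transition state and judged it central. It concluded that the path would run through a single transition state with no intermediate, in one stage.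

Now you leave the drawing and turn to the calculation. Two conventions come first. The level is B3LYP-D3(BJ)/def2-SVP in the gas phase and the energies are given in electronic energy, unless something else is named; a barrier is counted from the minimum at the reactant end of the path. The bond orders are of Wiberg's kind, in the IAO basis.

Keep your eye on the two ring bonds that must go, and on the energy beside them. Where do the atoms stand on the climb? At 26% of the stretch of the path in which the bonds change the electronic energy at B3LYP-D3(BJ)/def2-SVP in the gas phase is 26.6 kcal/mol above the minimum at the reactant end of the path, with C8-C4 at 1.61 Å (bond order 0.85), C9-O7 at 1.90 Å (0.66).

Next, look at the top of the pass. How high is it? The calculation finds a 40.7 kcal/mol barrier in electronic energy above the minimum at the reactant end of the path at B3LYP-D3(BJ)/def2-SVP in the gas phase. Right beside it stands a 45.1 kcal/mol barrier in electronic energy above the minimum at the reactant end of the path at ωB97M-V/def2-TZVP//B3LYP-D3(BJ)/def2-SVP in the gas phase. For the height of the pass, the blind forecast of 40.0 kcal/mol for the barrier in electronic energy above the minimum at the reactant end of the path at B3LYP-D3(BJ)/def2-SVP in the gas phase lies 0.7 kcal/mol under the calculated value and counts as a hit.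

Where on the path does this top lie? The transition state comes at 55% of the stretch of the path in which the bonds change. The blind forecast that the transition state would be central does not hold: judged by how far the bond changes have come, the transition state is late.

Now take the ring bonds one at a time. Each has its own halfway mark on the path, so you can read them side by side. C9-O7 is half changed at 42% of the stretch of the path in which the bonds change. C8-C4 is half changed at 57% of that stretch. What do the two look like at the saddle point itself? At the transition state, C9-O7 is further along than C8-C4. That leaves the sequence: the blind forecast that C9-O7 would change before C8-C4 along the path has the numbers leaning in its favour: they put C9-O7 ahead, though not by enough on every measure for a firm call.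

And how many stages does the path have? The forecast that the path would run in one stage holds: the path runs in one stage.

Finally, go on down to the product end of the stretch. What remains of the two ring bonds there? At 96% of the stretch of the path in which the bonds change the electronic energy at B3LYP-D3(BJ)/def2-SVP in the gas phase is 16.0 kcal/mol above the minimum at the reactant end of the path, with C8-C4 at 2.22 Å (bond order 0.09), C9-O7 at 2.31 Å (0.02).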